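`C=C/C=C/[c:1]1o[cH:8][cH:4][cH:3]1.COC(=O)[CH:7]=[CH2:6]`

Six atoms make up the ring in which the bonds change: C1, C3, C4 and C8 from the oxygen ring of the first reactant, C7 and C6 from the second. The step as drawn is `C=C/C=C/[c:1]1o[cH:8][cH:4][cH:3]1.COC(=O)[CH:7]=[CH2:6]>>C=C/C=C/[C@:1]12O[C@H:8]([CH:4]=[CH:3]1)[CH2:6][C@@H:7]2C(=O)OC`. The step drawn here, read from left to right, is a Diels-Alder reaction.

C1 carries the side chain with its two double bonds, and C7 carries the ester group. C1-C7 and C8-C6 are the two new bonds. C3-C4 gains double-bond character, while C1-C3, C4-C8 and C7-C6 each drop to a single bond. The oxygen ends up bridging C1 and C8. The transition state in this calculation is endo.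

When I plan a reaction, I want one barrier, but one saddle point can be quoted as several numbers, all correct. How high is the climb to this one? What becomes of the number as the kind of energy changes? And from where is it counted?

Unless the sentence names something else, read every energy as electronic energy at ωB97M-V/def2-TZVP on geometries from B3LYP-D3(BJ)/def2-SVP in the gas phase and every barrier as measured from the separated molecules. Start with the bare electronic energy: the climb comes out as a 17.9 kcal/mol barrier at ωB97M-V/def2-TZVP//B3LYP-D3(BJ)/def2-SVP in the gas phase, in electronic energy, above the separated molecules. Zero-point energy is the next kind, and the calculation puts the climb at a 19.0 kcal/mol barrier at ωB97M-V/def2-TZVP//B3LYP-D3(BJ)/def2-SVP in the gas phase, in electronic energy with zero-point energy, above the separated molecules. Enthalpy comes after that, with an 18.5 kcal/mol barrier at ωB97M-V/def2-TZVP//B3LYP-D3(BJ)/def2-SVP in the gas phase, in enthalpy, above the separated molecules. For free energy with every vibration harmonic, the saddle point carries a 32.3 kcal/mol barrier at ωB97M-V/def2-TZVP//B3LYP-D3(BJ)/def2-SVP in the gas phase, in free energy (harmonic, 1 atm), above the separated molecules.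

The treatment of low modes after Grimme places each vibration's entropy between that of a harmonic oscillator and that of a free rotor, the softer the vibration the closer to the rotor, and leaves zero-point energy and enthalpy harmonic. That treatment brings a 33.1 kcal/mol barrier at ωB97M-V/def2-TZVP//B3LYP-D3(BJ)/def2-SVP in the gas phase, in free energy (low modes after Grimme, 1 atm), above the separated molecules. The standard state is the remaining change on this ladder. The harmonic count then comes to a 30.4 kcal/mol barrier at ωB97M-V/def2-TZVP//B3LYP-D3(BJ)/def2-SVP in the gas phase, in free energy (harmonic, 1 M), above the separated molecules. The count with low modes after Grimme comes to a 31.2 kcal/mol barrier at ωB97M-V/def2-TZVP//B3LYP-D3(BJ)/def2-SVP in the gas phase, in free energy (low modes after Grimme, 1 M), above the separated molecules.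

So far every count has started from the separated molecules. The two partners also form a complex at the reactant end of the path, and that minimum is a starting point of its own. From there the climb comes out as a 22.7 kcal/mol barrier at ωB97M-V/def2-TZVP//B3LYP-D3(BJ)/def2-SVP in the gas phase, in electronic energy, above the complex of the two partners. The same starting point with low modes after Grimme carries a 24.7 kcal/mol barrier at ωB97M-V/def2-TZVP//B3LYP-D3(BJ)/def2-SVP in the gas phase, in free energy (low modes after Grimme, 1 atm), above the complex of the two partners. How far apart do the two starting points lie? Counted from the complex of the two partners the barrier in electronic energy at B3LYP-D3(BJ)/def2-SVP in the gas phase is 6.9 kcal/mol higher than counted from the separated molecules. Keep basis-set superposition in mind: with a double-zeta basis, partners that sit close use each other's basis functions, so the complex and the saddle point both come out a few kcal/mol too low relative to the separated molecules.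

Where does the step lead? The step has a reaction energy of 4.0 kcal/mol at B3LYP-D3(BJ)/def2-SVP in the gas phase, in electronic energy, between the minima at the two ends of the path. It also has a reaction energy of -4.8 kcal/mol at ωB97M-V/def2-TZVP//B3LYP-D3(BJ)/def2-SVP in the gas phase, in electronic energy, between the minima at the two ends of the path.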